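In `CCO/[C:2]([CH3:6])=[CH:5]/[CH:1]=[O:4]>>CCO[C:2](=[CH2:6])/[CH:5]=[CH:1]\[OH:4]`, H6-O4 forms. In the same step, H6-C6 breaks. The step drawn here, read from left to right, is a [1,5] sigmatropic shift of hydrogen from a methyl group, cis to the carbonyl group, to the oxygen of an enone or enal, giving a dienol. The reactant is an enal bearing an ethoxy group. C1 is the aldehyde carbon, double-bonded to O4 and carrying one hydrogen; it is joined to C5, which carries one hydrogen and is double-bonded to C2. C2 has no hydrogen: it bears the ethoxy group through its oxygen and the methyl carbon C6, and that ethoxy group stands trans to C1 across C2-C5. C6 holds three hydrogens, one of them H6. C6-C2 rises to a double bond, C2-C5 drops to a single bond, C5-C1 rises to a double bond and C1-O4 drops to a single bond. In the product C6 is a methylene end with two hydrogens, O4 is a hydroxyl oxygen bearing the former H6, and C2 and O4 stand cis across C5-C1. All barriers rest on electronic energies from B3LYP-D3(BJ)/def2-SVP; barriers are heights above the reactant at its lowest located minimum; nothing was optimised in a solvent model: the gas-phase geometries are kept, and the energy in such a model is computed on them as they are. For this step the calculation gives a barrier of 28.3 kcal/mol in the gas phase and of 29.2 kcal/mol in a conductor-like polarizable continuum model of acetonitrile: the change of medium shifts the barrier by +0.9 kcal/mol. In the class as counted, 169 steps, this change of medium moves the barrier by +1.1 kcal/mol in the median; +0.7 kcal/mol to +1.5 kcal/mol covers eight of ten steps; this step belongs to those counted and lies within that span. Turning to a further step of this class, add 1.1 kcal/mol to the value in the gas phase, and the result estimates that step's barrier in the conductor-like model of acetonitrile; the margin that goes with the estimate is 0.4 kcal/mol (so far does the span reach from its median); no error of a continuum model is in that margin, only the spread of the shift. Worked through for this step, 28.3 kcal/mol plus 1.1 kcal/mol equals 29.4 kcal/mol; the barrier computed in the conductor-like model of acetonitrile is 29.2 kcal/mol; the two lie 0.2 kcal/mol apart, inside the margin; with nothing added the gap would be 0.9 kcal/mol.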